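Which bonds does this step make, and which way and how far does its computed balance shift between two methods? In `C[C:6]#[N+:2][S-:9].CC[C:4](C1CC1)=[O:5]>>CC[C@@:4]1(C2CC2)[S:9][N:2]=[C:6](C)[O:5]1`, a methyl group sits on C6, S9 sits on N2, and an ethyl group and a cyclopropyl group sit on C4, the carbon of the carbonyl group.

The step drawn here, read from left to right, is a 1,3-dipolar cycloaddition of a nitrile sulfide to a carbonyl group.

One molecule, `C[C:6]#[N+:2][S-:9]`, is the nitrile sulfide: C6 is triply bonded to N2, which carries a positive formal charge, and S9 at the end of the chain carries a negative formal charge. The other molecule, `CC[C:4](C1CC1)=[O:5]`, is a ketone, with O5 doubly bonded to C4. The product, `CC[C@@:4]1(C2CC2)[S:9][N:2]=[C:6](C)[O:5]1`, is a five-membered ring of one oxygen, one sulfur, one nitrogen and two carbons, and it carries no formal charge. Two bonds are new on the product side: C6-O5 forms, joining the carbonyl oxygen to the nitrile carbon, and S9-C4 forms, joining the sulfur to the carbonyl carbon. No bond breaks as drawn. C6-N2 drops to a double bond, and O5-C4 drops to a single bond. In the product C4 bears four different groups, and the drawing gives one configuration at that centre.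

Only the level of the energy changes: the geometries are those of B3LYP-D3(BJ)/def2-SVP; the energies are electronic, in the gas phase; a reaction energy is the difference between the separate, relaxed molecules of the two sides. The reaction energy of this step is -19.8 kcal/mol at B3LYP/def2-SVP, -29.2 kcal/mol at B3LYP-D3(BJ)/def2-SVP: a shift of -9.4 kcal/mol. Within the class, over 63 counted steps, the shift has a median of -7.3 kcal/mol, eight of ten from -9.4 kcal/mol to -5.6 kcal/mol; this step is among those counted and lies at the lower end of that span. For a further step in this class, its reaction energy at B3LYP/def2-SVP less 7.3 kcal/mol stands for the one at B3LYP-D3(BJ)/def2-SVP; the margin is 2.1 kcal/mol (how far the span above reaches from its median); such a margin covers the move from one level to the other and says nothing of the error left at the second. Worked on this step, -19.8 kcal/mol less 7.3 kcal/mol makes -27.1 kcal/mol; at B3LYP-D3(BJ)/def2-SVP the calculation gives -29.2 kcal/mol; 2.1 kcal/mol apart, inside the margin.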